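Look at what sits on the reacting atoms in `CC(C)[N:2]=[N+:8]=[N-:6].FC(F)(F)C[C:9]#[CH:4]>>CC(C)[n:2]1[n:8][n:6][cH:4][c:9]1CC(F)(F)F`. N2 carries the isopropyl group. C9 carries a methylene group with a trifluoromethyl group on it, and C4 carries only a hydrogen. N6 is the bare end of the azide. Which bonds must form? N2-C9 and N6-C4 are the new bonds.

As drawn, from left to right, this step is a 1,3-dipolar cycloaddition of an azide to an alkyne.

You can see the outcome in the product `CC(C)n1nncc1CC(F)(F)F`. It has a five-membered ring, and the isopropyl and trifluoroethyl groups stand on neighbouring ring atoms.

How high should the climb be? The forecaster reasoned that the step should be slow. It thought the two neighbouring groups would push the barrier up slightly. It argued that the trifluoroethyl group should make the alkyne a somewhat better partner, but it judged the polarization a poor match for the bond from N6 to C4. It expected a barrier a bit above the centre of the range it had in mind. And the energy of the whole step? The forecaster reasoned that trading pi bonds for the two new bonds should make the step strongly downhill. It expected the neighbouring groups to make that release a bit smaller.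

Now for the numbers: here the level is ωB97M-V/def2-TZVP//B3LYP-D3(BJ)/def2-SVP in the gas phase, energies are told in electronic energy and a barrier is measured from the separated molecules, save where something else is named. The calculation gives a 19.0 kcal/mol barrier above the separated molecules, in electronic energy at ωB97M-V/def2-TZVP//B3LYP-D3(BJ)/def2-SVP in the gas phase. The blind forecast of 26.5 kcal/mol for the barrier in electronic energy above the separated molecules at ωB97M-V/def2-TZVP//B3LYP-D3(BJ)/def2-SVP in the gas phase came out 7.5 kcal/mol too high.

From where do you count, though? The two partners can also sit together as a complex, and from there you get a 22.6 kcal/mol barrier above the complex of the two partners, in electronic energy at ωB97M-V/def2-TZVP//B3LYP-D3(BJ)/def2-SVP in the gas phase. How far apart do the two zeros lie where the geometries were made? Counted from the complex of the two partners the barrier in electronic energy at B3LYP-D3(BJ)/def2-SVP in the gas phase is 5.1 kcal/mol higher than counted from the separated molecules. The depth of the complex is no sharp number here: in a double-zeta basis close partners borrow each other's basis functions, and that lowers both the complex and the transition state by a few kcal/mol against the separated molecules.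

Now hold the structures fixed and change the method. Here, keeping the structures of the saddle point and of the minima on both sides as B3LYP-D3(BJ)/def2-SVP gave them, the barrier in electronic energy above the separated molecules in the gas phase is 13.3 kcal/mol at B3LYP-D3(BJ)/def2-SVP, 17.3 kcal/mol at B3LYP-D3(BJ)/def2-TZVP, 16.9 kcal/mol at M06-2X/6-31G(d) and 19.0 kcal/mol at ωB97M-V/def2-TZVP. Take one change at a time: from B3LYP-D3(BJ)/def2-SVP to B3LYP-D3(BJ)/def2-TZVP//B3LYP-D3(BJ)/def2-SVP the barrier, counted from the separated molecules, rises by 4.0 kcal/mol; both barriers are in electronic energy in the gas phase. Now the other route: from B3LYP-D3(BJ)/def2-SVP to M06-2X/6-31G(d)//B3LYP-D3(BJ)/def2-SVP the barrier, counted from the separated molecules, rises by 3.6 kcal/mol; both barriers are in electronic energy in the gas phase.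

What about a continuum around the molecules? Going from the gas phase to a conductor-like polarizable continuum model of acetonitrile at B3LYP-D3(BJ)/def2-SVP, in electronic energy, raises the barrier, counted from the separated molecules, by 1.4 kcal/mol. Next, going from the gas phase to the SMD (solvation model based on density) continuum model of acetonitrile at B3LYP-D3(BJ)/def2-SVP, in electronic energy, moves the barrier, counted from the separated molecules, by 0.4 kcal/mol: the two values count as about the same. Then, going from the gas phase to a conductor-like polarizable continuum model of toluene at B3LYP-D3(BJ)/def2-SVP, in electronic energy, moves the barrier, counted from the separated molecules, by 0.9 kcal/mol: the two values count as about the same. Finally, going from the gas phase to the SMD (solvation model based on density) continuum model of toluene at B3LYP-D3(BJ)/def2-SVP, in electronic energy, moves the barrier, counted from the separated molecules, by 0.1 kcal/mol: the two values count as about the same.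

Where does the step lead? The step gives a -75.8 kcal/mol reaction energy between the separate, relaxed molecules of the two sides, in electronic energy at ωB97M-V/def2-TZVP//B3LYP-D3(BJ)/def2-SVP in the gas phase. The path gives a -72.1 kcal/mol reaction energy between the minima at the two ends of the path, in electronic energy at ωB97M-V/def2-TZVP//B3LYP-D3(BJ)/def2-SVP in the gas phase. The same path also gives a -71.6 kcal/mol reaction energy between the minima at the two ends of the path, in electronic energy at B3LYP-D3(BJ)/def2-SVP in the gas phase. The blind forecast of -57.0 kcal/mol for the reaction energy in electronic energy between the separate, relaxed molecules of the two sides at ωB97M-V/def2-TZVP//B3LYP-D3(BJ)/def2-SVP in the gas phase came out 18.8 kcal/mol too high.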